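`C=C(C)[CH:7]([O:6][CH3:9])[O:3]C`

Two methoxy groups sit on C7 of the acetal `C=C(C)[CH:7]([O:6][CH3:9])[O:3]C`: one is attached through O6 and has C9 as its methyl carbon, and the other is attached through O3 and has an unlabelled methyl carbon. C7 also bears one hydrogen and an isopropenyl group, whose carbon-carbon double bond stands next to C7 and carries a methyl group and a terminal methylene. The reactant is one neutral molecule with no ring, and no atom in it carries a formal charge. The step is drawn as `C=C(C)[CH:7]([O:6][CH3:9])[O:3]C>>C=C(C)[CH:7]=[O:6].C[O:3][CH3:9]`. Its class: steps of two public data sets, computed anew, in which bonds between the same elements form, break and change their order in the same pattern.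

One molecule enters and two leave. The reacting atoms are two carbons and two oxygens, C7, C9, O3 and O6, and no hydrogen changes its partner. Two bonds break: C9-O6 and O3-C7. One bond forms: C9-O3. The methyl carbon C9 thus passes from O6 to O3, while O3 parts from C7 and takes its own methyl group with it. At the saddle point the reacting atoms form a ring of four atoms, with C9 and C7 each lying between O3 and O6. The isopropenyl group, the hydrogen on C7 and the unlabelled methyl group keep their bonds as drawn.

New in the products are the carbon-oxygen double bond C7-O6 of the aldehyde `C=C(C)[CH:7]=[O:6]`, where C7 now bears only the hydrogen and the isopropenyl group besides O6, and the ether `C[O:3][CH3:9]`, dimethyl ether, where O3 now bears two methyl groups.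

The geometries come from B3LYP-D3(BJ)/def2-SVP; the barriers, electronic energies in the gas phase, count from the minimum at the reactant end of the path. -4.8 kcal/mol: by so much this step's barrier moves from M06-2X/def2-TZVP, 80.5 kcal/mol, to ωB97M-V/def2-TZVP, 75.7 kcal/mol. Among the 112 steps of its class computed alike the median move is -3.6 kcal/mol; between -5.0 kcal/mol and -2.8 kcal/mol lie eight of ten: this step lies inside that span. In eight of ten or more of these steps the class's median, added to the barrier at M06-2X/def2-TZVP, gave the barrier at ωB97M-V/def2-TZVP to within 1.4 kcal/mol: on a next step of the class computed alike allow for that much. This step's own sum, 76.9 kcal/mol, misses its barrier at ωB97M-V/def2-TZVP by 1.2 kcal/mol: within the allowance; without the median added the miss is 4.8 kcal/mol; this step is itself among the 112 steps counted.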